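`C[N+:5](=[CH2:8])[C-:7](C(=O)CC#N)[C:6](CC#N)=[O:2]`

Which bonds change when this open-chain molecule closes a ring, and how high is the barrier to that closure?

Among the bonds to make and change are C8-O2, N5-C8, C6-O2 and C7-C6, labelled in `C[N+:5](=[CH2:8])[C-:7](C(=O)CC#N)[C:6](CC#N)=[O:2]>>C[N:5]1[CH2:8][O:2][C:6](CC#N)=[C:7]1C(=O)CC#N`. The step drawn here, read from left to right, is a ring closure of an acyl azomethine ylide to a 4-oxazoline.

The reactant is an open chain. N5 carries a methyl group and a formal positive charge, and it is double-bonded to the methylene carbon C8. Its other chain neighbour, C7, carries the formal negative charge and bears two acyl groups, each of which ends in a cyanomethyl group. In one of these acyl groups, the carbonyl carbon is C6 and its oxygen is O2. C8-O2 forms between the methylene carbon and that oxygen. N5-C8 drops to a single bond, C6-O2 drops to a single bond, and C7-C6 rises to a double bond. The product holds a new five-membered ring of N5, C8, O2, C6 and C7, and both formal charges are gone: C6 now bears O2 and the cyanomethyl group, and C7 bears N5 and the other acyl group.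

Barriers from the reactant at its lowest located minimum, in electronic energy, in the gas phase, on geometries optimised at B3LYP-D3(BJ)/def2-SVP. From B3LYP/def2-SVP to B3LYP-D3(BJ)/def2-SVP this step's barrier goes from 2.6 kcal/mol to 3.4 kcal/mol: by +0.8 kcal/mol. In its class 55 steps are computed alike, median move -0.1 kcal/mol; between -0.8 kcal/mol and +0.4 kcal/mol fall eight of ten moves: this step lies over the upper end of that span. The class's median move is small, -0.1 kcal/mol, so it is the allowance that counts; the barrier at B3LYP-D3(BJ)/def2-SVP of a next step computed alike is estimated by its barrier at B3LYP/def2-SVP with the class's median added, give or take 0.7 kcal/mol: in eight of ten cases or more a counted step stayed within the allowance. Left as it stands, this step's 2.6 kcal/mol at B3LYP/def2-SVP lies 0.8 kcal/mol from its barrier at B3LYP-D3(BJ)/def2-SVP; the median puts the sum at 2.5 kcal/mol, a distance of 0.9 kcal/mol: outside the allowance; on this step the median added makes the miss larger, not smaller. The 55 steps counted include this step.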